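`[H]/[N:5]=[C:1](\N)[CH2:4][CH2:7][CH2:6]C`

A: Start with the ring of six atoms that the reacting centres make at the saddle point: C1, C4, C7, C6, H6 and N5. The reactant is `[H]/[N:5]=[C:1](\N)[CH2:4][CH2:7][CH2:6]C`, an open chain. N5 is doubly bonded to C1, C1 carries C4, then come C7 and C6, and C6 holds H6.

B: And what changes around that ring?

A: N5-H6 forms and C6-H6 breaks, so the hydrogen goes from carbon to nitrogen. C7-C4 breaks, and that divides the chain into two molecules. C6-C7 rises to a double bond in `C[CH:6]=[CH2:7]`. C1-C4 rises to a double bond and C1-N5 drops to a single bond in `N[C:1]([NH2:5])=[CH2:4]`.

B: Six bonds, then, three of them touching the hydrogen or the chain cut. Where were the geometries found?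

A: The saddle point and the minima on both sides were optimised at B3LYP-D3(BJ)/def2-SVP. The two other levels are single points on those structures.

B: Then say the convention before any energy.

A: Here the level is B3LYP-D3(BJ)/def2-SVP in the gas phase and the energies are given in electronic energy, unless something else is named; a barrier is counted from the minimum at the reactant end of the path.

B: My questions are these. What happens to the barrier when the same structures are taken to the level next in name? What happens at the third level? How high is the barrier at each?

A: Shifts come ahead of the barriers themselves. By the calculation, in electronic energy in the gas phase, the change from B3LYP-D3(BJ)/def2-SVP to B3LYP/def2-SVP//B3LYP-D3(BJ)/def2-SVP moves the barrier, counted from the minimum at the reactant end of the path, by 0.7 kcal/mol, which counts as about the same.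

B: And the third level?

A: By the calculation, in electronic energy in the gas phase, the change from B3LYP-D3(BJ)/def2-SVP to M06-2X/def2-TZVP//B3LYP-D3(BJ)/def2-SVP raises the barrier, counted from the minimum at the reactant end of the path, by 4.6 kcal/mol.

B: Now the barriers, in the same order of levels.

A: For this hydrogen shift with chain cleavage the calculation gives that the barrier in electronic energy above the minimum at the reactant end of the path in the gas phase, always with the saddle point and the minima on both sides as optimised at B3LYP-D3(BJ)/def2-SVP, comes to 55.0 kcal/mol at B3LYP-D3(BJ)/def2-SVP, 55.7 kcal/mol at B3LYP/def2-SVP and 59.6 kcal/mol at M06-2X/def2-TZVP.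

B: Now the reaction energies. What is the value for the first of the three?

A: The calculation gives a 27.8 kcal/mol reaction energy in electronic energy between the minima at the two ends of the path at B3LYP-D3(BJ)/def2-SVP in the gas phase.

B: And at the level next in name?

A: There the calculation gives a 25.9 kcal/mol reaction energy in electronic energy between the minima at the two ends of the path at B3LYP/def2-SVP//B3LYP-D3(BJ)/def2-SVP in the gas phase.

B: And the third?

A: For that one the calculation gives a 26.5 kcal/mol reaction energy in electronic energy between the minima at the two ends of the path at M06-2X/def2-TZVP//B3LYP-D3(BJ)/def2-SVP in the gas phase.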